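`C[N-:4][N+:7]#[C:2]C(F)(F)F.O=C[CH:5]=[CH2:3]`

Two bonds to make, C2-C5 and N4-C3, and none to break outright: `C[N-:4][N+:7]#[C:2]C(F)(F)F.O=C[CH:5]=[CH2:3]>>C[N:4]1[N:7]=[C:2](C(F)(F)F)[C@@H:5](C=O)[CH2:3]1`. As drawn, from left to right, this step is a 1,3-dipolar cycloaddition of a nitrile imine to an alkene. Left side, the nitrile imine: a chain of N4, N7 and C2, drawn with a formal minus charge on N4, a formal plus charge on N7 and a triple bond C2-N7. N4 carries a methyl group and C2 a trifluoromethyl group. The alkene partner is a three-carbon aldehyde: C3 is a methylene end, double-bonded to C5, and C5 carries one hydrogen and the aldehyde group. Right side, one molecule with a five-membered ring made of N4, N7, C2, C5 and C3. The new C2-C5 bond joins the carbon bearing the trifluoromethyl group to the carbon bearing the aldehyde group. The new N4-C3 bond joins the methylated nitrogen to the methylene end. C5-C3 drops to a single bond. C2-N7 is drawn as a double bond in the ring. Both formal charges are gone from the drawing of the product. C5 is a stereocentre there, drawn as one configuration. Both levels are run on one set of geometries, from B3LYP-D3(BJ)/def2-SVP; each reaction energy is taken between the separate, relaxed molecules of the two sides; all energies are electronic energies in the gas phase. From B3LYP-D3(BJ)/def2-SVP to ωB97M-V/def2-TZVP this step's reaction energy goes from -67.4 kcal/mol to -70.4 kcal/mol, a shift of -3.0 kcal/mol. For this class (323 counted steps), the same change of level shifts the reaction energy by -5.1 kcal/mol in the median, by -6.4 kcal/mol to -2.9 kcal/mol in eight of ten; among those counted, this step lies inside that span. For a further step of this class, the estimate of the reaction energy at ωB97M-V/def2-TZVP is the value at B3LYP-D3(BJ)/def2-SVP less 5.1 kcal/mol, allowing 2.2 kcal/mol, that span's farthest reach from its median; such a margin covers the move from one level to the other and says nothing of the error left at the second. Worked on this step, -67.4 kcal/mol less 5.1 kcal/mol makes -72.5 kcal/mol, against -70.4 kcal/mol at ωB97M-V/def2-TZVP, a gap of 2.1 kcal/mol, inside the margin.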